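In the reaction as drawn, `O=[C:7]=[CH:1]Cl.C[C:6](F)=[C:2]=O>>C[C@@:6]1(F)[C:7](=O)[C@@H:1](Cl)[C:2]1=O`, C1 bears a chlorine and a hydrogen, C6 bears a fluorine and a methyl group, and C7 and C2 each bear a doubly bonded oxygen. The step drawn here, read from left to right, is a [2+2] cycloaddition of two ketenes to a cyclobutane-1,3-dione.

Which molecule brings which atoms? The left-hand molecule is a ketene in which C1 is doubly bonded to C7, and C7 is doubly bonded to its oxygen. The right-hand molecule is a ketene as well: C6 is doubly bonded to C2, and C2 is doubly bonded to its oxygen. Each molecule therefore brings one carbon with two substituents and one carbonyl carbon with no substituent beyond its oxygen.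

Which new bonds appear? Two carbon-carbon bonds form. C1-C2 joins the chlorine-bearing carbon of the left-hand molecule to the carbonyl carbon of the right-hand one. C7-C6 joins the carbonyl carbon of the left-hand molecule to the fluorine-bearing carbon of the right-hand one. The two carbonyl carbons are not joined to each other, and C1 is not joined to C6.

Which existing bonds change? C1-C7 drops to a single bond, and C6-C2 drops to a single bond. Neither of these connections is lost, and both carbon-oxygen double bonds stay as drawn.

What is new in the product? It holds a ring of four carbons, and its two carbonyl carbons are not neighbours in that ring. C1 now bears chlorine and hydrogen and stands between C7 and C2. C6 now bears fluorine and methyl and stands between the same two carbons. The drawing gives C1 and C6 each a set configuration.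

Counted from the separated molecules; in this class two molecules meet at the saddle point; all at B3LYP-D3(BJ)/def2-SVP, geometries and harmonic frequencies too, as ideal gases at 298.15 K and 1 atm each. A Gibbs free energy of activation adds to the electronic barrier the changes in zero-point energy, thermal enthalpy and, times minus the temperature, entropy. 3.2 kcal/mol in electronic energy, 16.4 kcal/mol in free energy: a correction of +13.2 kcal/mol. By itself the entropy term is +12.9 kcal/mol: two molecules that moved freely are one unit at the saddle point, and that motion is now vibration. 99 reactions counted for the class: a median correction of +13.8 kcal/mol, four in five between +12.9 kcal/mol and +14.7 kcal/mol; here it lies inside that range. Adding 13.8 kcal/mol to the electronic barrier of each of these reactions gave the one in free energy to within 0.9 kcal/mol in at least four cases in five: the margin to keep. Here: 17.0 kcal/mol by the sum, 16.4 kcal/mol by the calculation: 0.6 kcal/mol apart, inside the margin.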